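`[CH:8]#[CH:3].CC(C)(C)[S:2][OH:4]>>CC(C)(C)[S@:2]([CH:3]=[CH2:8])=[O:4]`

`[CH:8]#[CH:3].COC(=O)c1ccc([S:2][OH:4])cc1>>COC(=O)c1ccc([S@:2]([CH:3]=[CH2:8])=[O:4])cc1`

Read from left to right, both reactions drawn here are of one class: each is a syn addition of a sulfenic acid to an alkyne over five centres, giving the vinyl sulfoxide.

What stays the same in both reactions is the alkyne and the reacting unit of the sulfenic acid. The alkyne is ethyne, with its carbons labelled C3 and C8. In each acid, the sulfur S2 carries the hydroxyl oxygen O4, and O4 carries the hydrogen H4. The drawn changes are common to the tert-butyl member and the 4-(methoxycarbonyl)phenyl member: O4-H4 breaks, C8-H4 forms and C3-S2 forms. The triple bond C8-C3 of ethyne stands as a double bond in each product, and O4 remains on S2, drawn there as a doubly bonded oxygen.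

The one group that differs is the substituent on S2, and it stands directly on an atom that gains a bond. In the tert-butyl member, S2 is bonded to the quaternary carbon of a tert-butyl group. In the 4-(methoxycarbonyl)phenyl member, S2 is bonded to a carbon of a benzene ring, with the methyl ester at the para position. None of the atoms of either group has a bond that forms or breaks. In each product, S2 bears its group, O4 and the vinyl unit through C3, and C8 is the terminal methylene carbon carrying the former H4.

Two barriers that lie 1.0 kcal/mol or less apart count as too close to call; electronic energy and the level B3LYP-D3(BJ)/def2-SVP hold for every barrier here; the energies in both media rest on the geometries optimised in the gas phase; the zero of both barriers is the separated molecules.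

The barriers in the gas phase are 7.8 kcal/mol for the tert-butyl member and 8.6 kcal/mol for the 4-(methoxycarbonyl)phenyl member; the gap, 0.8 kcal/mol, is too close to call.

The tert-butyl member comes to a barrier of 11.0 kcal/mol in a conductor-like polarizable continuum model of acetonitrile, the 4-(methoxycarbonyl)phenyl member to one of 12.2 kcal/mol; between the two lies a gap of 1.2 kcal/mol, the tert-butyl member being the lower.

With the change of medium the tert-butyl member's barrier moves by +3.2 kcal/mol and the 4-(methoxycarbonyl)phenyl member's by +3.6 kcal/mol: the gap (the 4-(methoxycarbonyl)phenyl member's barrier less the tert-butyl member's) goes from +0.8 kcal/mol to +1.2 kcal/mol and so moves by 0.4 kcal/mol.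

Across 212 counted pairs of 169 reactions in this class, barriers move by 2.8 kcal/mol in the median, gaps by 0.3 kcal/mol, each taken without its sign; in eight of ten pairs the gap moves by 0.8 kcal/mol at most; where the gap is called in the gas phase, in 99 pairs, the order holds in the conductor-like model of acetonitrile in 84, turns in none and is too close to call in 15; this pair is one of those counted.

Where a further pair of the class comes in, what the gap is in the gas phase serves as the estimate in the conductor-like model of acetonitrile, and 0.8 kcal/mol is what eight of ten keep within; the barriers themselves move at least twice as far: 2.8 kcal/mol in the median against 0.3 kcal/mol; what is counted is how the change of medium carries through a pair, not the error of the continuum model.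

With 0.4 kcal/mol, the move of this pair's gap lies within the 0.8 kcal/mol that eight of ten keep; in the gas phase the two are too close to call; in the conductor-like model of acetonitrile the tert-butyl member has the lower barrier.

How often such an estimate holds was counted on some computed cases of the class; for further cases it may hold less often.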